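`C[C:2](=[O:4])/[CH:7]=[CH:3]\[O:9][CH:8]=O>>C/[C:2]([O:4][CH:8]=O)=[CH:7]/[CH:3]=[O:9]`

`C[C:2](=[O:4])/[CH:7]=[CH:3]\[O:9][C:8](=O)c1cccc(F)c1>>C/[C:2]([O:4][C:8](=O)c1cccc(F)c1)=[CH:7]/[CH:3]=[O:9]`

Taken from left to right as drawn, the one reaction is a 1,5-shift of an acyl group between the two oxygens of an enol ester of a 1,3-dicarbonyl compound and so is the other.

The single change between the two structures is the group on C8: the hydrogen member has a hydrogen atom there, and the 3-fluorophenyl member has a benzene ring with a fluorine substituent. On the left-hand side of each reaction stands a methyl ketone, with C2 as its carbonyl carbon and O4 as its carbonyl oxygen. C2 is joined through C7 to the alkene carbon C3, and C3 carries the ester oxygen O9, which is bonded to C8. On the right-hand side, O4 is the ester oxygen, bonded to C2 and C8, and the chain ends in an aldehyde at C3. For both members, the right-hand side has the new bond O4-C8, and O9-C8 is gone. In the drawing, C2-C7 rises to a double bond and C3-O9 rises to a double bond. O4-C2 drops to a single bond and C7-C3 drops to a single bond. The changed group sits directly on C8, an atom whose bonds change: C8 is bonded to O9 on the left-hand side and to O4 on the right-hand side. In the 3-fluorophenyl member, a ring carbon is attached to C8, and the fluorine stands further off, at the ring position meta to that carbon.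

Both reaction energies are defined alike: the difference between the reactant and the product, each at its lowest located minimum, with the left-hand side subtracted; the four numbers rest on the structures optimised at B3LYP-D3(BJ)/def2-SVP, on which the harmonic frequencies are computed at the same level; which member has the lower, that is the more negative, reaction energy is said only for differences above 1.0 kcal/mol; only the kind of energy changes; level and medium stay B3LYP-D3(BJ)/def2-SVP and the gas phase; the zero-point-corrected energy of a molecule is its electronic energy together with what its harmonic vibrations hold at absolute zero. The hydrogen member has a reaction energy of 2.7 kcal/mol in electronic energy, the 3-fluorophenyl member one of 3.6 kcal/mol; neither is named as the lower, since 0.9 kcal/mol is too close to call. For the reaction energy in the zero-point-corrected energy the calculation returns 2.3 kcal/mol for the hydrogen member and 3.6 kcal/mol for the 3-fluorophenyl member: the hydrogen member is lower in reaction energy by 1.3 kcal/mol. Run the 3-fluorophenyl member's reaction forwards and the hydrogen member's backwards, on paper: the energy of that exchange is the 3-fluorophenyl member's reaction energy less the hydrogen member's. The shifts from electronic energy to the zero-point-corrected energy are -0.4 kcal/mol (the hydrogen member) and 0.0 kcal/mol (the 3-fluorophenyl member): the difference goes from +0.9 kcal/mol to +1.3 kcal/mol, a change of 0.4 kcal/mol. For 294 pairs from 224 reactions of the class, the median sizes are 0.3 kcal/mol for the shift of a reaction energy and 0.1 kcal/mol for the change of a difference; in eight pairs out of ten the change stays at 0.3 kcal/mol or less; of 76 pairs with a lower member in electronic energy, that member is still the lower in the zero-point-corrected energy in 69, the other one in none, and the call is too close in 7; this pair was itself counted. If the pair is a new one of this class, the difference in electronic energy serves as the estimate in the zero-point-corrected energy, to within 0.3 kcal/mol eight times out of ten; of the 76 ranked pairs the ranking survives in 69; one reaction energy alone shifts by 0.3 kcal/mol in the median, at least double the 0.1 kcal/mol of a difference; the 0.3 kcal/mol reflects how the differences scatter, not how accurate the harmonic treatment is. This pair: a change of 0.4 kcal/mol in the difference, outside the 0.3 kcal/mol that covers eight pairs in ten; no ranking can be given in electronic energy; in the zero-point-corrected energy the hydrogen member is the lower.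

How often such an estimate holds was counted on some computed cases of the class; for further cases it may hold less often.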